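Look at the drawing before anything else: `C[N+:7](C)([C@@H:4](C1OCCO1)[CH:8]=[CH2:1])[O-:3]`. N7 carries two methyl groups and O3, and it is bonded to C4 as well. The drawing puts a formal positive charge on N7 and a formal negative charge on O3. C4 is the stereocentre: it holds N7, one hydrogen, C8 and a carbon of a ring. That ring is a dioxolane, five atoms with two oxygens among them. C8 is double-bonded to C1, a methylene end. Trace the chain: O3 to N7, N7 to C4, C4 to C8, C8 to C1, so the two ends of that chain, O3 and C1, can meet.

Both paths make and break the same bonds. C1-O3 forms and C4-N7 breaks, while C8-C4 rises to a double bond and C1-C8 drops to a single bond. N7 leaves with its two methyl groups still on it and stays joined to O3, and the formal charges are gone from the products. What separates the paths is the name of the alkene at the end: the E-alkene path gives `C[N:7](C)[O:3][CH2:1]/[CH:8]=[CH:4]/C1OCCO1` and the Z-alkene path gives `C[N:7](C)[O:3][CH2:1]/[CH:8]=[CH:4]\C1OCCO1`. In the E-alkene the dioxolane ring and C1 stand on opposite sides of C8-C4, in the Z-alkene on the same side.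

The forecaster pictured the same kind of cyclic transition state on both paths. It reasoned that the dioxolane ring would stay clear of the methyl groups on N7 on the E-alkene path. The forecaster expected that on the Z-alkene path the ring would press against those methyl groups and, mistakenly, against the hydrogen on C8, which on that path stands on the opposite side of C8-C4 from the ring. It judged that a cis arrangement developing at the new double bond would be the main penalty there. It thought that the ring would be larger than a methyl group but less demanding than a branched alkyl group. The forecaster expected that the E-alkene path would have the lower barrier, and it guessed a definite gap between the two.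

The level is ωB97M-V/def2-TZVP//B3LYP-D3(BJ)/def2-SVP in the gas phase, the energies are given in electronic energy and a barrier is counted from the reactant at its lowest located minimum, unless something else is named. The blind forecast that the E-alkene path would have the lower barrier holds: the barrier in electronic energy above the reactant at its lowest located minimum at ωB97M-V/def2-TZVP//B3LYP-D3(BJ)/def2-SVP in the gas phase on the Z-alkene path, 25.7 kcal/mol, is higher than that on the E-alkene path, 20.7 kcal/mol. On the size of the gap, the blind forecast of 3.0 kcal/mol for the gap by which the E-alkene path would lie below the other, both barriers taken in electronic energy above the reactant at its lowest located minimum at ωB97M-V/def2-TZVP//B3LYP-D3(BJ)/def2-SVP in the gas phase, came out 2.0 kcal/mol too small, which counts as a hit.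

Next, the geometry of the two saddle points. The bond orders are of Wiberg's kind, in the IAO basis, at B3LYP-D3(BJ)/def2-SVP. Following the E-alkene path to its saddle point, the optimised structure shows lengths of 2.30 Å for C1-O3 and 2.15 Å for C4-N7 at the E-alkene transition state. At the E-alkene transition state, C4-N7 is further along than C1-O3. The Z-alkene path reaches a saddle point with lengths of 2.30 Å for C1-O3 and 2.20 Å for C4-N7 at the Z-alkene transition state. C4-N7 is further along than C1-O3 at the Z-alkene transition state. As for the place on the path, the transition state is central in both paths.

Now the verdict on the pair. The E-alkene path is favoured over the Z-alkene path, of the paths computed, and the barrier in electronic energy above the reactant at its lowest located minimum at ωB97M-V/def2-TZVP//B3LYP-D3(BJ)/def2-SVP in the gas phase of the Z-alkene path lies 5.0 kcal/mol above that of the E-alkene path.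

What sets the two saddle points apart comes next. The two paths are about the same in the C1-O3 distance, the share of its change in bond order that C1-O3 has made and the share of its change in bond order that C4-N7 has made, all at the transition state. The breaking bond is where the two geometries part: C4-N7 at the E-alkene transition state, 2.15 Å, is shorter than that bond at the Z-alkene transition state, 2.20 Å.

At the far ends of the two paths sit the products, and the reaction energy in electronic energy between the reactant and the product, each at its lowest located minimum at ωB97M-V/def2-TZVP//B3LYP-D3(BJ)/def2-SVP in the gas phase on the E-alkene path, -11.9 kcal/mol, and that on the Z-alkene path, -11.0 kcal/mol, are about the same.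

For the geometry's own level, the barrier in electronic energy above the reactant at its lowest located minimum at B3LYP-D3(BJ)/def2-SVP in the gas phase on the E-alkene path, 9.7 kcal/mol, is lower than that on the Z-alkene path, 15.0 kcal/mol.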